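Student: How close can somebody come to the transition state of this cycloaddition who has nothing but the drawn structures?

A good case to try that on. The forecaster could see the two reactants, the product, the list of bonds that change, and the method that was going to be used. It could see no energy, no distance and no bond order. Here is the reaction as it was drawn: `FC(F)(F)c1ccc([N:9]=[N+:4]=[N-:7])cc1.N#CC[CH:5]=[CH2:3]>>N#CC[C@H:5]1[N:7]=[N:4][N:9](c2ccc(C(F)(F)F)cc2)[CH2:3]1`. To have names for the two molecules: partner A is `[N-:7]=[N+:4]=[N:9]c1ccc(C(F)(F)F)cc1`, which bears N4, N7 and N9, and partner B is `[CH2:3]=[CH:5]CC#N`, which bears C3 and C5. Reading the drawing, N9 carries the aryl ring with its trifluoromethyl group, N4 is the middle nitrogen and N7 the outer one. C3 is the methylene end of the alkene, and C5 carries the cyanomethyl group. N9-C3 forms and N7-C5 forms, so a ring of five atoms closes, made of N9, N4, N7, C5 and C3.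

From there the forecaster reasoned toward a barrier. It thought that an azide and an alkene without special activation should react slowly. It reasoned that the trifluoromethyl group would push the azide orbitals down and let the alkene act as the donor, but that this alkene would be a poor donor. The barrier was therefore expected to be fairly high. For the geometry, the forecaster argued that the open methylene end C3 should be reached more easily, so that N9-C3 would be the shorter of the two contacts and N7-C5 the longer. With both contacts still stretched and the azide only partly bent, the forecaster expected an early transition state.

Now to the optimised saddle point, beginning with the geometry. Its reacting atoms form a ring of five atoms, and it shows a single imaginary frequency of 397i cm-1. On the side of the methylene carbon we find an N9-C3 distance of 2.13 Å at the transition state. For this contact, the forecast of 2.10 Å for N9-C3 came out 0.03 Å too short, which counts as a hit. On the side of the substituted carbon the structure has an N7-C5 distance of 2.13 Å. The forecast of 2.30 Å for N7-C5 came out 0.17 Å too long.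

How far have these two bonds come by then? A word on the measures is needed here: the bond orders are of Wiberg's kind, in the IAO basis and the charges are IAO charges, at B3LYP-D3(BJ)/def2-SVP. By that measure, N9-C3 stands at 35% of its change in bond order at the transition state, and N7-C5 stands at 37% of its change in bond order. Within the alkene the calculation leaves C3-C5 with a bond order of 1.54. As for the place of the saddle point on the path, the blind forecast that the transition state would be early holds: this is an early transition state.

What remains is the height of the climb. The convention comes before any energy: what follows is electronic energy at ωB97M-V/def2-TZVP on geometries from B3LYP-D3(BJ)/def2-SVP in the gas phase wherever nothing else is named, with each barrier counted from the separated molecules. At the level of the geometry itself, the two molecules face a 12.0 kcal/mol barrier in electronic energy above the separated molecules at B3LYP-D3(BJ)/def2-SVP in the gas phase. That number can be taken apart: the 22.3 kcal/mol of electronic energy to distort partner A, the 7.8 kcal/mol of electronic energy to distort partner B and the electronic interaction energy of -18.1 kcal/mol between them add up to the barrier of 12.0 kcal/mol in electronic energy above the separated molecules at B3LYP-D3(BJ)/def2-SVP in the gas phase. Beyond the saddle point the triazoline ring closes with a reaction energy of -31.6 kcal/mol in electronic energy between the separate, relaxed molecules of the two sides at ωB97M-V/def2-TZVP//B3LYP-D3(BJ)/def2-SVP in the gas phase. The energy evaluated on the same geometries yields an 18.1 kcal/mol barrier in electronic energy above the separated molecules at ωB97M-V/def2-TZVP//B3LYP-D3(BJ)/def2-SVP in the gas phase. Set against that value, the blind forecast of 25.0 kcal/mol for the barrier in electronic energy above the separated molecules at ωB97M-V/def2-TZVP//B3LYP-D3(BJ)/def2-SVP in the gas phase came out 6.9 kcal/mol too high.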